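Start at the reactant end of the path, with the step as drawn: `C[N+:3](=[CH2:1])[CH-:4]/[CH:10]=[C:7](/c1ccoc1)[CH3:9]>>C[N:3]([CH3:1])/[CH:4]=[CH:10]\[C:7](c1ccoc1)=[CH2:9]`.

As drawn, from left to right, this step is a [1,6] shift of hydrogen from a methyl group, cis to the dipole on the far carbon of the vinyl group, to the methylene end of a vinyl azomethine ylide, giving an N-methyl-1-aminodiene.

Reading the left side atom by atom. N3 carries the formal positive charge and has three neighbours: a methyl group, the methylene carbon C1 through a double bond, and C4, which bears the formal negative charge. From C4 the chain runs on to C10, and C10 is double-bonded to C7. C7 holds the furan ring and the methyl carbon C9, and H9 is one of the three hydrogens on C9.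

On the right side both formal charges are gone. The former H9 now stands on C1, which has become a second methyl group on N3, and C9 is a terminal methylene carbon on C7. Counting along the chain C1, N3, C4, C10, C7, C9 gives six atoms, and H9 goes from one end of that chain to the other. A hydrogen count makes a handy check: C1 goes from two hydrogens to three, C9 goes from three to two, and C4 and C10 keep one each. The furan ring and the original methyl group on N3 are drawn alike on both sides.

So H9-C1 forms and H9-C9 breaks. In the drawing, C9-C7 rises to a double bond and C10-C4 rises to a double bond, while C7-C10 drops to a single bond and N3-C1 drops to a single bond.

For the energies: unless something else is named, barriers are counted from the minimum at the reactant end of the path and given in electronic energy, in the gas phase, at B3LYP-D3(BJ)/def2-SVP. For the bonds: the charges are IAO charges and the bond orders are of Wiberg's kind, in the IAO basis.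

Take H9 between C9 and C1 along the path. Once 4% of the stretch of the path in which the bonds change lies behind, the electronic energy at B3LYP-D3(BJ)/def2-SVP in the gas phase has come to 1.0 kcal/mol above the minimum at the reactant end of the path; H9-C1 measures 1.90 Å (bond order 0.11), H9-C9 measures 1.13 Å (0.83).

Where does the transition state lie on this stretch? The transition state comes at 41% of the stretch of the path in which the bonds change.

How high does the path climb? The climb comes out as a barrier that comes to 3.5 kcal/mol in electronic energy above the minimum at the reactant end of the path at B3LYP-D3(BJ)/def2-SVP in the gas phase. Right beside it stands a barrier that comes to 5.7 kcal/mol in electronic energy above the minimum at the reactant end of the path at ωB97M-V/def2-TZVP//B3LYP-D3(BJ)/def2-SVP in the gas phase.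

How far have the two bonds to H9 changed in bond order at the transition state? At the transition state the two forming and breaking bonds stand, on average, at 35% of their change in bond order; under 40% counts as early and over 60% as late, so it is early; the per cent of the stretch measures something else, the place on the way. The path runs in one stage.

Now H9 between C1 and C9 once more. Once 95% of the stretch of the path in which the bonds change lies behind, the electronic energy at B3LYP-D3(BJ)/def2-SVP in the gas phase has come to 14.4 kcal/mol below the minimum at the reactant end of the path; H9-C1 measures 1.11 Å (bond order 0.88), H9-C9 measures 1.94 Å (0.06).

The path goes on beyond the point at 95% of that stretch: the energy there is still 5.4 kcal/mol above the minimum at the product end of the path. For the whole step the calculation gives a -19.8 kcal/mol reaction energy in electronic energy between the minima at the two ends of the path at B3LYP-D3(BJ)/def2-SVP in the gas phase.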